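What does the step `ClC(Cl)(Cl)[C:1]([O:2][C@H:5](C1CCCC1)[CH:7]=[CH2:4])=[NH:3]>>ClC(Cl)(Cl)[C:1](=[O:2])[NH:3][CH2:4]/[CH:7]=[CH:5]/C1CCCC1` make and break, and where does it stand within its class? N3-C4 has to be made and O2-C5 has to be broken. The step drawn here, read from left to right, is a [3,3]-sigmatropic rearrangement of an allylic imidate to an amide (the Overman type). On the left stands the imidate. Its C1 carries the trichloromethyl group, a double bond to N3 and a single bond to O2, and N3 bears one hydrogen. O2 is joined to C5, a stereocentre that carries one hydrogen, a cyclopentyl ring of five carbons and a vinyl group, in which C7 is the inner carbon and C4 the terminal methylene end. On the right stands the amide, a trichloroacetamide. C1-O2 rises to a double bond, which makes O2 a carbonyl oxygen bound to C1 alone, and N3-C1 drops to a single bond. N3 keeps its one hydrogen and now has C4 as its new partner, the start of a chain of three carbons. Along that chain, C7-C4 drops to a single bond, and C4 is a methylene carbon between N3 and C7. C5-C7 rises to a double bond, drawn trans, with C4 and the cyclopentyl ring on opposite sides. C5 now has one hydrogen, the cyclopentyl ring and C7 as its partners, and the stereocentre of the left side is gone. The comparison is of electronic energies in the gas phase; the geometries come from B3LYP-D3(BJ)/def2-SVP and stay the same at both levels; reaction energies are differences between the reactant and the product, each at its lowest located minimum. For this step the calculation gives a reaction energy of -15.9 kcal/mol at B3LYP-D3(BJ)/def2-SVP and of -14.9 kcal/mol at ωB97M-V/def2-TZVP; that is a shift of +1.0 kcal/mol. Within the class, over 279 counted steps, the same change of level shifts the reaction energy by +2.6 kcal/mol in the median, by +0.6 kcal/mol to +4.7 kcal/mol in eight of ten; among those counted, this step lies inside that span. As to a further step of the class, the reaction energy at ωB97M-V/def2-TZVP is estimated as the one at B3LYP-D3(BJ)/def2-SVP plus 2.6 kcal/mol, allowing 2.1 kcal/mol, that span's farthest reach from its median; what the margin covers is the shift's spread among the counted steps, not the error of either level. Applied to this step, the rule turns -15.9 kcal/mol into -13.3 kcal/mol (plus 2.6 kcal/mol), where ωB97M-V/def2-TZVP gives -14.9 kcal/mol, a gap of 1.6 kcal/mol, inside the margin.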